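`COC(=O)[C:1](C#N)=[N+:6]=[N-:2].COC[C:8]#[CH:4]`

C1-C8 and N2-C4 have to be made in `COC(=O)[C:1](C#N)=[N+:6]=[N-:2].COC[C:8]#[CH:4]>>COC[C:8]1=[CH:4][N:2]=[N:6][C@:1]1(C#N)C(=O)OC`, but which other bonds change, and what does each molecule bring to them?

As drawn, from left to right, this step is a 1,3-dipolar cycloaddition of a diazo compound to an alkyne.

The left-hand molecule is a diazo compound. Its carbon C1 carries a methyl ester group and a cyano group, and it is double-bonded to N6, which is double-bonded in turn to the end nitrogen N2. As drawn, N6 bears a formal positive charge and N2 a formal negative one. The other molecule has a triple bond between C8 and C4. C4 is its end carbon and carries a hydrogen, and C8 carries a methoxymethyl group. On the product side, C1-C8 is a new bond, and N2-C4 is a new bond as well. No drawn bond breaks. C1-N6 drops to a single bond, and C8-C4 is a double bond in place of the triple bond. The product is a neutral ring of five atoms, with no formal charge left on either nitrogen. Its members run C1, C8, C4, N2, N6 and back to C1. N6-N2 is the second double bond of the ring. C1 has four different partners, N6, C8, the cyano group and the ester group, and it is drawn as a stereocentre of one configuration.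

The comparison is of electronic energies in the gas phase; the geometries come from B3LYP-D3(BJ)/def2-SVP and stay the same at both levels; each reaction energy is taken between the separate, relaxed molecules of the two sides. From B3LYP-D3(BJ)/def2-SVP to B3LYP-D3(BJ)/def2-TZVP this step's reaction energy goes from -42.5 kcal/mol to -36.2 kcal/mol, a shift of +6.3 kcal/mol. For this class (479 counted steps), the same change of level shifts the reaction energy by +5.4 kcal/mol in the median, by +4.5 kcal/mol to +7.5 kcal/mol in eight of ten; this step is among those counted and lies inside that span. As to a further step of the class, add 5.4 kcal/mol to the value at B3LYP-D3(BJ)/def2-SVP, and the result estimates that step's reaction energy at B3LYP-D3(BJ)/def2-TZVP, allowing 2.1 kcal/mol (how far that span reaches from its median); such a margin covers the move from one level to the other and says nothing of the error left at the second. This step by the rule: -42.5 kcal/mol plus 5.4 kcal/mol comes to -37.1 kcal/mol, against -36.2 kcal/mol at B3LYP-D3(BJ)/def2-TZVP, 0.9 kcal/mol away, inside the margin.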